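In `N[NH:1][C:7](=[CH2:2])[CH2:4]O` the reacting nitrogen N1 carries one hydrogen and a terminal amino group, and it is bonded to C7. C7 bears the terminal methylene C2 and, on its other side, the carbinol carbon C4, which holds the hydroxyl group and the migrating hydrogen H4. The product `N[NH2+:1][C:7](=[CH2:2])[CH-:4]O` is drawn with a positive formal charge on N1 and a negative one on C4. Two bonds change as drawn: N1-H4 forms and C4-H4 breaks. The reacting atoms H4, C4, C7 and N1 make up a ring of four atoms at the transition state.

From these structures alone a forecaster set out four expectations. The forecaster reasoned that a hydrogen carried round a four-membered arrangement would overlap poorly with both of its partners. It reasoned that separated charges with no surrounding medium should place the product high above the neutral reactant, and that the barrier would have to lie above that. The forecaster held that the neighbouring double bond and the amino group could ease the charges somewhat, so a costly step was still expected. The forecaster inferred that the transition state should therefore resemble the product, with the hydrogen mostly handed over. It reasoned that H4 would have to leave C4 before it could reach the distant N1, so C4-H4 was expected to change before N1-H4. The forecaster thought that nothing pointed to a hidden intermediate, and a single continuous passage over one saddle was expected.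

Two conventions are needed for the walk along the path. For the energies, unless something else is named, an energy here is an electronic energy at B3LYP-D3(BJ)/def2-SVP in the gas phase, and a barrier is counted from the minimum at the reactant end of the path. For the bonds, the bond orders are of Wiberg's kind, in the IAO basis.

Where does H4 stand near the reactant end of the stretch, and what has the molecule paid by then? The calculation finds that at 6% of the stretch of the path in which the bonds change the electronic energy at B3LYP-D3(BJ)/def2-SVP in the gas phase is 30.4 kcal/mol above the minimum at the reactant end of the path, with N1-H4 at 1.82 Å (bond order 0.04), C4-H4 at 1.16 Å (0.84).

The next thing to locate is the top of the profile. According to the calculation, the transition state comes at 52% of the stretch of the path in which the bonds change. The height found there is a barrier of 71.1 kcal/mol in electronic energy above the minimum at the reactant end of the path at B3LYP-D3(BJ)/def2-SVP in the gas phase. A single-point evaluation on the same geometries gives a barrier of 71.7 kcal/mol in electronic energy above the minimum at the reactant end of the path at ωB97M-V/def2-TZVP//B3LYP-D3(BJ)/def2-SVP in the gas phase. On the height, the blind forecast of 62.0 kcal/mol for the barrier in electronic energy above the minimum at the reactant end of the path at B3LYP-D3(BJ)/def2-SVP in the gas phase came out 9.1 kcal/mol too low.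

Beyond the saddle, the points of interest are the two distances to H4 and the energy that remains. The calculation shows that at 72% of the stretch of the path in which the bonds change the electronic energy at B3LYP-D3(BJ)/def2-SVP in the gas phase is 68.2 kcal/mol above the minimum at the reactant end of the path, with N1-H4 at 1.07 Å (bond order 0.73), C4-H4 at 1.91 Å (0.11).

How do the two bond changes relate to each other along the path? The calculation gives two markers: C4-H4 reaches half of its change at 40% of the stretch of the path in which the bonds change, and N1-H4 reaches half of its change at 46% of that stretch. On the sequence, the blind forecast that C4-H4 would change before N1-H4 along the path has the numbers leaning in its favour: they put C4-H4 ahead, though not by enough on every measure for a firm call. On the place of the saddle, the forecast that the transition state would be late holds: judged by how far the bond changes have come, the transition state is late. On the form of the profile, the forecast that the path would run in one stage holds: the path has a single stage.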